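In the reactant of `n1nc(COc2ccc(CC=C)[c:1]c2OC[CH:3]=[CH2:6])cn1-c1cccc(C#N)c1>>c1(cn(-c2cccc(c2)C#N)nn1)COc1c2[c:1](c(CC=C)cc1)[CH2:6][CH:3]CO2`, C1 is a ring carbon that bears the unpaired electron and no substituent. One ring neighbour of C1 carries the allyloxy chain, and the other carries an allyl group. The chain links the ring through oxygen and a methylene group to C3, the inner alkene carbon, whose partner C6 is the terminal methylene carbon. The ring carbon beside the allyloxy carbon carries an oxygen linked through a methylene group to a triazole with a cyanophenyl group. Read left to right, the step is a six-membered ring closure by an aryl radical onto an allyl group. The bond C6-C1 forms, C6-C3 falls to a single bond, and the drawn product carries the unpaired electron on C3.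

The forecaster reasoned that an aryl sigma radical should be very reactive because its unpaired electron has no delocalization to lose. It reasoned that trading a pi bond for a strong carbon-carbon bond should release much energy. An early transition state with a long forming bond would then be expected. The forecaster assumed that the tether would pull the two ends slightly together. It argued that the short tether should impose a penalty on the barrier. Freezing the rotations of the allyl chain should add an entropic cost in free energy. The forecaster judged the other allyl group and the triazole to be spectators, mistakenly taking both as remote when that allyl group is ortho to C1.

The optimised structures show C6-C3 measuring 1.32 Å at the path's start. The forming bond appears with a C6-C1 distance of 2.32 Å at the transition state, alongside C6-C3 measuring 1.34 Å in the transition state. The forecast of 2.32 Å for C6-C1 turned out right to the printed digit. In the closed ring, the computation finds C6-C1 at 1.51 Å at the product end, with C6-C3 measuring 1.48 Å at the product end of the path.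

In what follows, barriers start from the minimum at the start of the path, in gas-phase free energy (298 K, 1 atm, Grimme's treatment of low modes). OrbMol v2 (a neural network potential) supplied both energies and geometries. The step faces a barrier that comes to 8.3 kcal/mol. The blind guess of 8.0 kcal/mol for the barrier was 0.3 kcal/mol too low. The overall balance of the step is a reaction energy that comes to -35.4 kcal/mol from start to end of the path. The barrier is that of one initial conformer. The potential mimics ωB97M-V/def2-TZVPD.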